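`FC(F)(F)[C:3]([CH:9]=[CH2:7])=[CH2:8].C1CC1[CH:4]=[O:1]`

Six atoms make up the ring in which the bonds change: C7, C9, C3 and C8 from the diene, C4 and O1 from the aldehyde `[O:1]=[CH:4]C1CC1`. Around that ring C7-C4 and C8-O1 form, C9-C3 rises to a double bond, and C7-C9, C3-C8 and C4-O1 drop to single bonds. One group separates the two reactions: the diene `[CH2:7]=[CH:9][C:3](=[CH2:8])C(F)(F)F` carries a trifluoromethyl group on C3, the diene `[CH2:7]=[CH:9][C:3](=[CH2:8])C` a methyl group. C3 gains no new bond. It does stand next to C8, which gains one, and both C9-C3 and C3-C8 meet at it.

What has to be known? Does the group on C3 alter the barrier at all, and if it does, does it reach both new bonds alike, or mainly the one beside it?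

Begin with the energies, whose terms need fixing: barriers are counted from the separated molecules; unless something else is named they are given in electronic energy, in the gas phase, at ωB97M-V/def2-TZVP//B3LYP-D3(BJ)/def2-SVP. For this one change of group, from the methyl member to the trifluoromethyl member the barrier in electronic energy above the separated molecules at ωB97M-V/def2-TZVP//B3LYP-D3(BJ)/def2-SVP in the gas phase goes down by 4.4 kcal/mol, from 30.6 kcal/mol to 26.2 kcal/mol. That figure compares two energies and describes neither saddle point. A sceptic still has to look inside each one, bond by bond. By bond order is meant the Wiberg bond order in the IAO basis, by charge the IAO charge, at B3LYP-D3(BJ)/def2-SVP.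

The group stands on C3, next to C8. The bond to ask about next is C8-O1, then C7-C4, which closes at the other end of the diene, with C9 between C3 and C7. Has either of the two come further in the trifluoromethyl member? At the transition state of the trifluoromethyl member, C7-C4 and C8-O1 are about equally far along. How evenly do the bonds change in the two members? The synchronicity at the transition state of the methyl member, 0.89, is smaller than that at the transition state of the trifluoromethyl member, 0.99.

Evenness is one measure, and overall progress is another. What of the mean progress of the forming bonds, and of the charges at the C7-C4 end? The two members are about the same in the mean share of their change in bond order that the two forming bonds have made, the charge on C7 and the charge on C4, all at the transition state. Where on the path does the saddle point stand? The transition state is central in both members.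

That leaves the atoms of C8-O1, the bond beside the group. What charge do they carry? There are a charge of -0.13 e on C8 at the transition state of the methyl member and a charge of -0.44 e on O1. Beside them stand a charge of -0.11 e on C8 at the transition state of the trifluoromethyl member and a charge of -0.42 e on O1.

Where does each step end, once the new ring is closed? The reaction energy in electronic energy between the separate, relaxed molecules of the two sides at ωB97M-V/def2-TZVP//B3LYP-D3(BJ)/def2-SVP in the gas phase for the trifluoromethyl member, -26.9 kcal/mol, is lower than that for the methyl member, -24.7 kcal/mol.

One check remains for anyone wary of a single method. What do the barriers look like with the method used for the geometries? The barrier in electronic energy above the separated molecules at B3LYP-D3(BJ)/def2-SVP in the gas phase for the methyl member, 25.4 kcal/mol, is higher than that for the trifluoromethyl member, 20.8 kcal/mol.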